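In the step `CO[B:6](OC)[C@H:1]1[CH:3]=[CH:8][CH:4]=[C:7]1c1ccncc1>>CO[B:6](OC)[C@@H:3]1[CH:1]=[C:7](c2ccncc2)[CH:4]=[CH:8]1`, which bonds change between which atoms, and what do two kinds of calculation give for its barrier? C1, the one saturated carbon of the five-membered ring, bears one hydrogen and the boron atom B6, which is drawn with three bonds and no charge: two to methoxy oxygens and one to C1. The ring neighbours of C1 are C3, which bears one hydrogen, and C7, which bears the pyridyl group, attached through the pyridine carbon opposite the nitrogen. The step drawn here, read from left to right, is a [1,5]-sigmatropic shift of a boryl group around a cyclopentadiene ring. The ring of the reactant runs C1, C3, C8, C4, C7 and back to C1, with C3-C8 and C4-C7 drawn as its two double bonds. B6-C1 breaks and B6-C3 forms in the same step, so the boron atom passes to the ring neighbour of C1 that carries no pyridyl group. C1-C7 rises to a double bond and C8-C4 rises to a double bond, while C3-C8 drops to a single bond and C4-C7 drops to a single bond. The new saturated carbon of the product `CO[B:6](OC)[C@@H:3]1[CH:1]=[C:7](c2ccncc2)[CH:4]=[CH:8]1` is C3, which bears its hydrogen and B6, and C1 is left with its hydrogen. The carbon bearing the pyridyl group, directly bonded to the boron-bearing carbon in the reactant, is one ring atom removed from it in the product. The geometries come from B3LYP-D3(BJ)/def2-SVP; the barriers, electronic energies in the gas phase, count from the reactant at its lowest located minimum. 14.1 kcal/mol at B3LYP/def2-SVP, 14.8 kcal/mol at B3LYP-D3(BJ)/def2-SVP: this step's barrier moves by +0.7 kcal/mol between the two. Its class, 61 steps computed alike, has a median of 0.0 kcal/mol for that change, with eight of ten from -0.9 kcal/mol to +0.8 kcal/mol: this step lies inside that span. A small median move, 0.0 kcal/mol: the allowance is what to mind; the barrier at B3LYP-D3(BJ)/def2-SVP of a next step computed alike is estimated by its barrier at B3LYP/def2-SVP with the class's median added, give or take 0.9 kcal/mol: the sum lay that near in eight of ten or more of the steps counted. Left as it stands, this step's 14.1 kcal/mol at B3LYP/def2-SVP lies 0.7 kcal/mol from its barrier at B3LYP-D3(BJ)/def2-SVP; once the median is added the distance is 0.7 kcal/mol (the sum: 14.1 kcal/mol): within the allowance. This step is one of the 61 steps counted.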